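I start from the drawing: `[NH:8]=[NH:5].C/[N:7]=[CH:6]/c1cccc(C#N)c1>>C[NH:7][CH2:6]c1cccc(C#N)c1.[N:8]#[N:5]`. N7 carries a methyl group. C6 carries a hydrogen and a ring, and that ring carries a cyano group. N8 carries H8. N5 carries H5. The two nitrogens share a double bond, and C6-N7 is a double bond too. The step drawn here, read from left to right, is a transfer of two hydrogens from cis-diimide to an imine.

Which bonds must change? H8-C6 forms. H5-N7 forms. H8-N8 breaks. N5-H5 breaks. C6-N7 drops to a single bond. N8-N5 rises to a triple bond. That much is fixed by the drawing.

Now the forecast, made from these structures alone. The forecaster reasoned that N7 would act as a base. It reasoned that H5 would begin to move first toward N7. The forecaster thought that H8 would lag until N8-N5 had some triple-bond character. The forecaster reasoned that the loss of dinitrogen would pull the transition state toward the reactants. It reasoned that moving two hydrogens at once would hold it back from the very start. It expected a central transition state. The forecaster expected a single transition state with no hidden intermediate, and it guessed a path in one stage. The forecaster reasoned that the polarity of the imine and the cyano group would lower the barrier. It guessed the height from similar double hydrogen transfers.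

I keep those guesses in hand and go to the numbers. I need a convention for them. Unless something else is named, an energy here is an electronic energy at B3LYP-D3(BJ)/def2-SVP in the gas phase, and a barrier is counted from the complex of the two partners. Bond orders are Wiberg bond orders in the IAO basis.

I take H8-C6 and H5-N7 in the calculation, near the start of the stretch. At 4% of the stretch of the path in which the bonds change the electronic energy at B3LYP-D3(BJ)/def2-SVP in the gas phase is 1.0 kcal/mol above the complex of the two partners, with H8-C6 at 1.95 Å (bond order 0.07), H5-N7 at 1.70 Å (0.14), H8-N8 at 1.07 Å (0.83), N5-H5 at 1.08 Å (0.78).

Where does the transition state lie? The transition state comes at 36% of the stretch of the path in which the bonds change. The blind forecast that the transition state would be central does not hold: judged by how far the bond changes have come at the transition state, 23% on average (under 40% early, over 60% late), the transition state is early; the per cent of the stretch says where it lies on the way, which is another measure.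

How high is the climb? Computed, it comes to a barrier of 8.5 kcal/mol in electronic energy above the complex of the two partners at ωB97M-V/def2-TZVP//B3LYP-D3(BJ)/def2-SVP in the gas phase. Beside it stands a barrier of 2.8 kcal/mol in electronic energy above the complex of the two partners at B3LYP-D3(BJ)/def2-SVP in the gas phase. The blind forecast of 22.0 kcal/mol for the barrier in electronic energy above the complex of the two partners at B3LYP-D3(BJ)/def2-SVP in the gas phase was 19.2 kcal/mol too high.

Do the bonds change together or one after the other? Along the path H8-N8 and H8-C6 change together. On H5, N5-H5 is half changed at 44% of the stretch of the path in which the bonds change, and H5-N7 is half changed at 44% of that stretch. As to the sequence of the two new bonds, the blind forecast that H5-N7 would change before H8-C6 along the path has the numbers leaning its way: they put H5-N7 ahead near the start of the stretch, though not by enough on every measure for a firm call. The forecast that the path would run in one stage holds: the path has a single stage.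

Now I read H8-N8 and N5-H5 once more, along with the two new bonds. At 97% of the stretch of the path in which the bonds change the electronic energy at B3LYP-D3(BJ)/def2-SVP in the gas phase is 48.3 kcal/mol below the complex of the two partners, with H8-C6 at 1.11 Å (bond order 0.86), H5-N7 at 1.01 Å (0.87), H8-N8 at 1.90 Å (0.05), N5-H5 at 1.88 Å (0.05). The point at 97% of that stretch is not the path's end: its energy stands 13.1 kcal/mol above the minimum at the product end of the path. The calculation gives a reaction energy in electronic energy between the minima at the two ends of the path at B3LYP-D3(BJ)/def2-SVP in the gas phase that comes to -61.4 kcal/mol. For steps of this kind the more reliable ωB97M-V/def2-TZVP puts the reaction energy about 7 kcal/mol lower than B3LYP-D3(BJ)/def2-SVP does, which would make it about -68 kcal/mol for this step.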